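`Oc1ccc(/[C:3](=[CH:1]/[CH:5]=[CH2:8])[CH:2]=[CH2:6])cc1`

The one substituent on the six reacting carbons is an aromatic ring, and it sits on C3, an inner carbon of the chain, in the step `Oc1ccc(/[C:3](=[CH:1]/[CH:5]=[CH2:8])[CH:2]=[CH2:6])cc1>>Oc1ccc([C:3]2=[CH:2][CH2:6][CH2:8][CH:5]=[CH:1]2)cc1`. That ring is a phenol: it is joined to C3 through the ring carbon opposite the one that carries the hydroxyl group. Read along the chain of the starting material, the atoms run C6, C2, C3, C1, C5, C8, with double bonds between C6 and C2, between C3 and C1, and between C5 and C8. This is an open triene, its three double bonds in a row, each separated from the next by one single bond. C6 and C8 are the two ends of the chain, and each is a bare methylene end with no substituent. C2 carries one hydrogen and links C6 to C3. C5 carries one hydrogen and links C8 to C1. C1 carries one hydrogen too. The phenol ring therefore stands right next to C2 and C1. As drawn, the double bond between C3 and C1 has C2 and C5 on the same side.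

The step drawn here, read from left to right, is a 6 pi electrocyclic ring closure.

Setting the two sides against each other, the two ends of the chain become neighbours. C8-C6 forms, and this new single bond closes a six-membered ring of C3, C2, C6, C8, C5 and C1. The other five bonds on the list change order and stay in place. C2-C6 drops to a single bond, C8-C5 drops to a single bond, and C1-C3 drops to a single bond. C5-C1 rises to a double bond, and C3-C2 rises to a double bond. The three double bonds of the open chain thus give way to two double bonds in the ring, joined through C1-C3, and the product is a conjugated cyclohexadiene. C6 and C8 are now adjacent methylene groups of that ring, C6 joined to C2 and C8 joined to C5. C3 keeps the phenol ring, which now stands on a double bond of the new ring, and the hydroxyl group stays where it was.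

How far a bond has come means the share that it has made of its change in Wiberg bond order between the path's two ends; energies are electronic, at B3LYP-D3(BJ)/def2-SVP, in the gas phase, counted from the minimum at the reactant end of the path. The step has a barrier of 19.6 kcal/mol and a reaction energy of -25.5 kcal/mol. At the saddle point C8-C6 measures 2.26 Å (bond order 0.42). At the saddle point the forming bond has come 41% of its way; its class, 174 steps computed alike, has a median of 40%, with eight of ten from 37% to 41%: this step lies at the upper edge of that span. Up to a reaction energy of -22.7 kcal/mol, their median, these steps make up the more downhill half, with saddle points at a median of 41%; the other half at 39%: in this class the two halves do not part clearly; this step is of the more downhill half. Three classes, computed alike and ordered by their median reaction energies, each with that median and, behind it, the median of how far the bonds have come at its saddle points: a 1,3-dipolar cycloaddition of a diazo compound to an alkyne, 233 steps: -44.0 kcal/mol, 27%; this step's class, 174 steps: -22.7 kcal/mol, 40%; a loss of carbon monoxide from a furan-2,3-dione to an alpha-oxoketene, 158 steps: +18.8 kcal/mol, 69%.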